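Two bonds have to be made in `[CH2:2]=[O+:3][O-:7].C[C:9](C1CC1)=[CH2:8]>>C[C@@:9]1(C2CC2)[CH2:2][O:3][O:7][CH2:8]1`: C2-C9 and O7-C8. No bond is drawn as breaking outright. C2-O3 drops to a single bond, and C9-C8 drops to a single bond.

Start with the left-hand partner, `[CH2:2]=[O+:3][O-:7]`. It is a chain of three heavy atoms: C2, a methylene carbon, is double-bonded to O3, which carries the positive charge, and O3 is singly bonded to O7, which carries the negative charge. The other partner, `C[C:9](C1CC1)=[CH2:8]`, is an alkene. C9 is its substituted end and carries a methyl group and a cyclopropyl ring. C8 is the methylene end and bears only hydrogens.

Now read the product, `C[C@@:9]1(C2CC2)[CH2:2][O:3][O:7][CH2:8]1`. C2 is bonded to C9, C9 to C8, C8 to O7, O7 to O3 and O3 back to C2, so a ring closes. Each new bond joins an end of one partner to an end of the other, and O3, the middle atom, takes no new partner. Across the arrow, C2 ends up on the substituted carbon and O7 on the methylene carbon. The new ring in the product has five members, and its two oxygen atoms sit next to each other. The methyl group and the cyclopropyl ring stay on C9.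

As drawn, from left to right, this step is a 1,3-dipolar cycloaddition of a carbonyl oxide to an alkene. The path followed here has the endo shape at its transition state.

Two conventions apply from here on. Barriers are counted from the complex of the two partners; unless something else is named they are given in electronic energy, in the gas phase, at B3LYP-D3(BJ)/def2-SVP. By bond order is meant the Wiberg bond order in the IAO basis.

The atoms to watch are C2 and C9, then O7 and C8. How far apart do these pairs stand near the start of the stretch? In the calculation, at 1% of the stretch of the path in which the bonds change the electronic energy at B3LYP-D3(BJ)/def2-SVP in the gas phase is 0.9 kcal/mol above the complex of the two partners, with C2-C9 at 2.69 Å (bond order 0.08), O7-C8 at 2.64 Å (0.08).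

Where does the transition state lie? The transition state lies at 29% of the stretch of the path in which the bonds change. How high does it stand? The calculation gives a barrier in electronic energy above the complex of the two partners at B3LYP-D3(BJ)/def2-SVP in the gas phase that comes to 2.1 kcal/mol. Beside it stands a barrier in electronic energy above the complex of the two partners at ωB97M-V/def2-TZVP//B3LYP-D3(BJ)/def2-SVP in the gas phase that comes to 4.1 kcal/mol. How far have the two new bonds come at that point? The two forming bonds have made 20% of their change in bond order at the transition state, on average: by that measure (under 40% early, over 60% late) it is early; where it lies on the way, in per cent of the stretch, is another measure. Along the path the bonds change in one stage.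

Now look again at C2-C9 and O7-C8. At 51% of the stretch of the path in which the bonds change the electronic energy at B3LYP-D3(BJ)/def2-SVP in the gas phase is 1.7 kcal/mol below the complex of the two partners, with C2-C9 at 2.10 Å (bond order 0.49), O7-C8 at 2.17 Å (0.44). At 51% of that stretch the path is not yet at its end: the energy there lies 57.1 kcal/mol above the minimum at the product end of the path. In the calculation the step comes with a reaction energy of -58.8 kcal/mol in electronic energy between the minima at the two ends of the path at B3LYP-D3(BJ)/def2-SVP in the gas phase.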